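What actually happens, bond by bond, when `[CH2-]/[N+](C)=C/C(C)=O` reacts with `C=CCC#N`?

Let us start with the bonds that have to be made, and for that we need labels on the atoms, so take the two partners as `C/[N+:1]([CH2-:5])=[CH:8]\[C:2](C)=O` and `N#CC[CH:9]=[CH2:3]`. Two bonds form: C8-C9 and C5-C3. C9-C3, the double bond of the second partner, drops to a single bond, and so does N1-C8 in the first partner. No bond has to break outright: every atom stays joined to the neighbours it started with.

Now read the first partner atom by atom. C5 is a methylene end with a formal negative charge, and it is bonded to N1, which holds a formal positive charge and a methyl group. N1 is joined by a double bond to C8, and C8 carries a hydrogen and an acetyl group whose carbonyl carbon is C2. In the second partner C3 is the terminal carbon of the double bond and C9 is the inner one, which carries the cyanomethyl group. Join C5 to C3 and C8 to C9, and a ring closes through N1, C5, C3, C9 and C8. The product `CC(=O)[C@H]1[C@@H](CC#N)CCN1C` has a five-membered ring, with a methyl group on the nitrogen and with an acetyl group and a cyanomethyl group on neighbouring ring carbons.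

As drawn, from left to right, this step is a 1,3-dipolar cycloaddition of an azomethine ylide to an alkene. The calculation follows the endo transition state, in which the acetyl carbonyl group is s-cis to the N1-C8 double bond.

Three questions are open, and I will leave them open until the path answers them. Where along the path does the transition state lie? How high is it? And do C8-C9 and C5-C3 change together or one after the other?

We will walk the path from the reactant end to the product end. What we follow along it are the distances and bond orders of the two new bonds, and the energy. Bond orders are Wiberg bond orders in the IAO basis. Unless something else is named, an energy here is an electronic energy at B3LYP-D3(BJ)/def2-SVP in the gas phase, and a barrier is counted from the complex of the two partners.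

Take a point on the climb and look at the gap between C8 and C9 and the gap between C5 and C3. 25% into the stretch of the path in which the bonds change, the electronic energy at B3LYP-D3(BJ)/def2-SVP in the gas phase stands at 7.2 kcal/mol above the complex of the two partners; C8-C9 is 2.67 Å long (bond order 0.14), C5-C3 is 2.35 Å long (0.23).

Go on now to the top of the climb. Where on the path does it lie? The transition state comes at 37% of the stretch of the path in which the bonds change. Ask next how far the bond changes have come at that place. Judged by how far the bond changes have come, the transition state is early. Then comes the height of this saddle point. The climb comes out as an 8.5 kcal/mol barrier in electronic energy above the complex of the two partners at B3LYP-D3(BJ)/def2-SVP in the gas phase. Right beside it comes an 11.4 kcal/mol barrier in electronic energy above the complex of the two partners at ωB97M-V/def2-TZVP//B3LYP-D3(BJ)/def2-SVP in the gas phase.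

That leaves the two new bonds. For each one, look for the place on the path that marks the midpoint of its change. C5-C3 reaches half of its change at 42% of the stretch of the path in which the bonds change. Turning to the bond at C8, C8-C9 reaches half of its change at 63% of that stretch. Does the path break into separate stages for these changes? Along the path the bonds change in one stage.

Look once more at the same two gaps, at a point in the closing part of the stretch. 96% into the stretch of the path in which the bonds change, the electronic energy at B3LYP-D3(BJ)/def2-SVP in the gas phase stands at 26.3 kcal/mol below the complex of the two partners; C8-C9 is 1.75 Å long (bond order 0.85), C5-C3 is 1.57 Å long (0.97). At 96% of that stretch the path is not yet at its end: the energy there lies 11.1 kcal/mol above the minimum at the product end of the path. The step has a -37.4 kcal/mol reaction energy in electronic energy between the minima at the two ends of the path at B3LYP-D3(BJ)/def2-SVP in the gas phase. This step's reaction energy is better taken from ωB97M-V/def2-TZVP, which on the same geometries gives -46.4 kcal/mol.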